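What is the barrier of the step `C[Si](C)(C)C[N@H+:1](C)[BH3-:4].O=[C:3]=[O:7]>>C[Si](C)(C)C[N:1](C)[BH2:4].O=[CH:3][OH:7]`, and how many numbers can that one barrier be?

H1-O7 and H4-C3 are the two bonds that form, and H1-N1 and B4-H4 are the two that break. H1 leaves N1 for O7, H4 leaves B4 for C3, and C3-O7 drops to a single bond. In `[BH3-:4][N@@H+:1](C)C[Si](C)(C)C`, N1 carries a formal positive charge and B4 a formal negative one, and both atoms are neutral as drawn in `BN(C)C[Si](C)(C)C`. The two hydrogens end up on the two atoms of one carbon-oxygen bond of `O=C=O`. As drawn, from left to right, this step is a transfer of two hydrogens from an amine borane to carbon dioxide.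

How high is the saddle point between the two ends of this path? And to which kind of energy does a quoted height belong?

Unless something else is named, an energy here is an electronic energy at ωB97M-V/def2-TZVP on geometries from B3LYP-D3(BJ)/def2-SVP in the gas phase and a barrier is counted from the separated molecules. For this saddle point the calculation gives a barrier of 25.1 kcal/mol at ωB97M-V/def2-TZVP//B3LYP-D3(BJ)/def2-SVP in the gas phase, in electronic energy, above the separated molecules.

Now the kind of energy goes from one term to the next. Vibrations enter at their zero point, and the step shows a barrier of 23.5 kcal/mol at ωB97M-V/def2-TZVP//B3LYP-D3(BJ)/def2-SVP in the gas phase, in electronic energy with zero-point energy, above the separated molecules. Thermal terms join them, and the step now has a barrier of 22.8 kcal/mol at ωB97M-V/def2-TZVP//B3LYP-D3(BJ)/def2-SVP in the gas phase, in enthalpy, above the separated molecules.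

Free energy comes with two treatments of the low modes and at two standard states. A standard state says at which pressure or concentration each species is taken, and for dissolved species the convention is a fixed molar concentration in place of a fixed pressure. The pressure-based standard state comes with a barrier of 34.1 kcal/mol at ωB97M-V/def2-TZVP//B3LYP-D3(BJ)/def2-SVP in the gas phase, in free energy (harmonic, 1 atm), above the separated molecules. Its partner with the other treatment of the low modes is a barrier of 34.5 kcal/mol at ωB97M-V/def2-TZVP//B3LYP-D3(BJ)/def2-SVP in the gas phase, in free energy (low modes after Grimme, 1 atm), above the separated molecules. The molar standard state brings a barrier of 32.2 kcal/mol at ωB97M-V/def2-TZVP//B3LYP-D3(BJ)/def2-SVP in the gas phase, in free energy (harmonic, 1 M), above the separated molecules. Its partner is a barrier of 32.6 kcal/mol at ωB97M-V/def2-TZVP//B3LYP-D3(BJ)/def2-SVP in the gas phase, in free energy (low modes after Grimme, 1 M), above the separated molecules.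

Now the geometries stay and the level changes. For this step, one set of structures, the saddle point and the minima on both sides as optimised at B3LYP-D3(BJ)/def2-SVP, gives a barrier in electronic energy above the separated molecules in the gas phase of 16.6 kcal/mol at B3LYP-D3(BJ)/def2-SVP, 24.6 kcal/mol at B3LYP/6-31G(d), 22.6 kcal/mol at M06-2X/6-311+G(d,p), 20.5 kcal/mol at ωB97X-D/def2-SVP and 25.1 kcal/mol at ωB97M-V/def2-TZVP. Three shifts stand against the geometry's own level. In the calculation, with B3LYP-D3(BJ)/def2-SVP as the reference, B3LYP/6-31G(d)//B3LYP-D3(BJ)/def2-SVP gives a barrier, counted from the separated molecules, that is 8.0 kcal/mol higher, in electronic energy in the gas phase. Likewise, with B3LYP-D3(BJ)/def2-SVP as the reference, M06-2X/6-311+G(d,p)//B3LYP-D3(BJ)/def2-SVP gives a barrier, counted from the separated molecules, that is 6.0 kcal/mol higher, in electronic energy in the gas phase. Lastly, with B3LYP-D3(BJ)/def2-SVP as the reference, ωB97X-D/def2-SVP//B3LYP-D3(BJ)/def2-SVP gives a barrier, counted from the separated molecules, that is 3.9 kcal/mol higher, in electronic energy in the gas phase.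

That leaves the other end of the path, with `BN(C)C[Si](C)(C)C` and `O=CO` as the products. The step has a 5.2 kcal/mol reaction energy at B3LYP-D3(BJ)/def2-SVP in the gas phase, in electronic energy, between the minima at the two ends of the path. The step has a 7.4 kcal/mol reaction energy at ωB97M-V/def2-TZVP//B3LYP-D3(BJ)/def2-SVP in the gas phase, in electronic energy, between the minima at the two ends of the path.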